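What becomes of this ring when it splits, and how far apart do the two reaction energies of the step lie?

Start with the groups in the drawing, `CO[C:9]1=[C:2](C(F)(F)F)[CH2:3][N:8]=[N:4][CH2:6]1>>CO[C:9]([C:2](C(F)(F)F)=[CH2:3])=[CH2:6].[N:8]#[N:4]`: a trifluoromethyl group stands on C2, next to C3, and a methoxy group stands on C9, next to C6. As drawn, from left to right, this step is a retro-Diels-Alder loss of dinitrogen from a 3,6-dihydropyridazine to a diene.

The reactant, `COC1=C(C(F)(F)F)CN=NC1`, is one molecule with a six-membered ring of four carbons and two nitrogens. On the product side stand two molecules. One, `C=C(OC)C(=C)C(F)(F)F`, is an open chain, a diene with a methylene group at each end and the trifluoromethyl and methoxy groups on its two inner carbons. The other, `N#N`, is dinitrogen, two nitrogen atoms joined by a triple bond.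

At the reacting atoms, C3 and C6 each carry two hydrogens, while N4 and N8 carry none. Two bonds break, C3-N8 and C6-N4, and these are the two links that tie the nitrogen pair to the carbon frame. No two atoms that stand apart in the reactant become bonded on the product side. In the carbon frame, C3-C2 rises to a double bond, and C9-C6 rises to a double bond as well. C2-C9, double in the ring, drops to a single bond. Between the nitrogens, N4-N8 rises to a triple bond.

A single level serves throughout, B3LYP-D3(BJ)/def2-SVP in the gas phase, for geometries and harmonic frequencies too; for both reaction energies the reactant side's energy is taken off the product side's: a difference between the separate, relaxed molecules of the two sides; throughout this class one molecule becomes two. In electronic energy the reaction energy is -33.7 kcal/mol, with zero-point energy -37.8 kcal/mol: this step's correction comes to -4.1 kcal/mol. The correction is a change in zero-point energy, the energy that every vibration keeps even at absolute zero: where one molecule splits, some of its vibrations turn into translation and rotation of the two parts, which takes from the product side's zero-point energy. Leaving the class aside and counting all 8,144 computed steps in which one molecule becomes two, none larger than 24 non-hydrogen atoms, the corrections centre on a median of -3.8 kcal/mol, with four in five between -5.0 kcal/mol and -2.4 kcal/mol; so a step of no known class is estimated by its electronic reaction energy less 3.8 kcal/mol, with 1.4 kcal/mol as the margin. Narrowed to this class (345 counted steps) the median correction is -4.0 kcal/mol and four in five fall between -4.3 kcal/mol and -3.7 kcal/mol; this step lies inside that range. With the class known, take 4.0 kcal/mol off a further step's electronic reaction energy to get the one with zero-point energy, with a margin of 0.3 kcal/mol, that range's farthest reach from its median; what the margin covers is the correction's spread, not the error of a reaction energy. This step by the coarser rule: -37.5 kcal/mol, against -37.8 kcal/mol from the calculation, a gap of 0.3 kcal/mol, inside that rule's margin of 1.4 kcal/mol. The class's rule, worked likewise: -33.7 kcal/mol less 4.0 kcal/mol gives -37.7 kcal/mol, 0.1 kcal/mol from the computed -37.8 kcal/mol, inside the class's margin of 0.3 kcal/mol; on this step the class's rule is the closer of the two. With the geometries unchanged, a better level, ωB97M-V/def2-TZVP, gives this step an electronic reaction energy of -40.5 kcal/mol.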